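In `CCOC(=O)[C:8]([CH:4]=[CH2:7])=[N+:5]=[N-:2]>>CCOC(=O)[C:8]1=[CH:4][CH2:7][N:2]=[N:5]1` the one bond to be made is C7-N2, and the three bonds to be reordered are C4-C8, C7-C4 and C8-N5. As drawn, from left to right, this step is a 1,5-electrocyclisation of a vinyldiazo compound to a 3H-pyrazole. The reactant is an open chain: C8 carries the diazo unit through N5, with N2 as its terminal nitrogen, and it also carries the ethyl ester group and the vinyl group, whose inner carbon C4 bears one hydrogen and whose terminal carbon C7 bears two. As drawn, N5 holds a formal positive charge and N2 a formal negative charge. No bond of the reactant breaks. C7-N2 forms between the vinyl terminus and the terminal nitrogen, C4-C8 rises to a double bond, and C7-C4 and C8-N5 each drop to a single bond. The product has a new five-membered ring of C8, C4, C7, N2 and N5, and every atom in it is formally neutral. The ring carries the ester group on C8, and C7 is now a methylene carbon bonded to N2. The geometries come from B3LYP-D3(BJ)/def2-SVP; the barriers, electronic energies in the gas phase, count from the reactant at its lowest located minimum. From B3LYP-D3(BJ)/def2-SVP to B3LYP-D3(BJ)/def2-TZVP this step's barrier goes from 29.1 kcal/mol to 28.8 kcal/mol: by -0.3 kcal/mol. Computed alike, 99 steps of its class show a median move of +0.1 kcal/mol; between -0.5 kcal/mol and +0.4 kcal/mol fall eight of ten moves: this step lies inside that span. The class's median move, +0.1 kcal/mol, is slight, and the allowance is what counts; for a next step computed alike expect the barrier at B3LYP-D3(BJ)/def2-TZVP within 0.6 kcal/mol of its barrier at B3LYP-D3(BJ)/def2-SVP plus the class's median: in the class itself that held for eight of ten or more of the steps. This step's own barriers, 29.1 kcal/mol at B3LYP-D3(BJ)/def2-SVP and 28.8 kcal/mol at B3LYP-D3(BJ)/def2-TZVP, differ by 0.3 kcal/mol; the sum with the median, 29.2 kcal/mol, is 0.4 kcal/mol off, within the allowance; for this one step adding the median widens the miss. This step is itself among the 99 steps counted.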